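`CC(C)(C)/[CH:7]=[N+:6](/C)[O-:5].CC(=O)[C:2]#[CH:9]`

Five atoms make up the ring in which the bonds change: C7, N6 and O5 of one reactant, C2 and C9 of the other. The first reactant is `CC(C)(C)/[CH:7]=[N+:6](/C)[O-:5]`. In it C7 carries a tert-butyl group and one hydrogen, and it is drawn with a double bond to N6. N6 bears a methyl group and a formal positive charge, and its neighbour O5 bears the formal negative charge. The second reactant is `CC(=O)[C:2]#[CH:9]`. Here C2 and C9 are joined by a triple bond, C2 carries the acetyl group, and C9 carries only hydrogen. The product is `CC(=O)[C:2]1=[CH:9][O:5][N:6](C)[C@H:7]1C(C)(C)C`, a five-membered heterocycle in which the acetyl group still stands on C2 and the tert-butyl group still stands on C7.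

Comparing the drawings gives the list of changes. C7-C2 forms. O5-C9 forms. C7-N6 drops to a single bond. The bond C2-C9, a triple bond in the alkyne, is drawn as a double bond in the ring. The formal charges on N6 and O5 are gone in the product.

The drawings leave several things open. How many stages does the path have? Where on it does the transition state lie? How high is the barrier? At what lengths and bond orders do the two new bonds stand at chosen points of the path?

Two conventions are needed for the answers. For the bonds, by bond order is meant the Wiberg bond order in the IAO basis, by charge the IAO charge. For the energies, unless something else is named, an energy here is an electronic energy at B3LYP-D3(BJ)/def2-SVP in the gas phase, and a barrier is counted from the complex of the two partners.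

On the number of stages, the path runs in one stage. The two contacts that close the ring are the thing to look at on the reactant side of the summit, and at 25% of the stretch of the path in which the bonds change the electronic energy at B3LYP-D3(BJ)/def2-SVP in the gas phase is 11.6 kcal/mol above the complex of the two partners, with C7-C2 at 2.59 Å (bond order 0.12), O5-C9 at 2.08 Å (0.26).

The next question is the place of the summit. In the calculation the transition state lies at 37% of the stretch of the path in which the bonds change, and judged by how far the bond changes have come, the transition state is early. The climb to this point comes out as a 13.3 kcal/mol barrier in electronic energy above the complex of the two partners at B3LYP-D3(BJ)/def2-SVP in the gas phase. A single-point energy on the same geometries yields a 16.7 kcal/mol barrier in electronic energy above the complex of the two partners at ωB97M-V/def2-TZVP//B3LYP-D3(BJ)/def2-SVP in the gas phase.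

Each new bond has its own midpoint of change. For the carbon-carbon bond, C7-C2 reaches half of its change at 55% of the stretch of the path in which the bonds change. For the oxygen-carbon bond, O5-C9 reaches half of its change at 46% of that stretch.

What remains is the product end, where the five atoms stand as a closed ring and the two new bonds can be read beside ordinary single bonds. There, at 99% of the stretch of the path in which the bonds change the electronic energy at B3LYP-D3(BJ)/def2-SVP in the gas phase is 35.4 kcal/mol below the complex of the two partners, with C7-C2 at 1.54 Å (bond order 0.95), O5-C9 at 1.38 Å (1.05).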